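`C[N:5]=[C:1]=[N:3]c1cccc(F)c1.C[C:10](=[O:8])[OH:7]`

Read as drawn, the central carbon C1 of the carbodiimide stands between two nitrogens. N5 bears a methyl group, and N3 bears a phenyl ring with a fluorine meta to the nitrogen. In the acetic acid partner, C10 carries a methyl group, a doubly bonded O8 and a hydroxyl oxygen O7, and O7 bears H7. The step as drawn is `C[N:5]=[C:1]=[N:3]c1cccc(F)c1.C[C:10](=[O:8])[OH:7]>>C/[N:5]=[C:1](/[NH:3]c1cccc(F)c1)[O:8][C:10](C)=[O:7]`.

The step drawn here, read from left to right, is an addition of a carboxylic acid to a carbodiimide over a ring of six, giving the O-acylisourea.

Three bonds are marked in the drawing: N3-H7 and C1-O8 form, and O7-H7 breaks. The drawing also shows that N3-C1 drops to a single bond, that O8-C10 drops to a single bond, and that C10-O7 rises to a double bond.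

The forecaster pictured O8 attacking C1 and H7 passing to N3 in a cyclic arrangement. It reasoned that these changes were coupled through the same ring, so the path should run in a single stage with no intermediate. The forecaster expected N3-H7 to change before O7-H7, because a nitrogen lone pair should engage the acidic proton readily. The forecaster judged that the transition state should be central, since the hydrogen transfer and the carbon-oxygen bond formation should both be partly advanced there. The forecaster also guessed a figure for the barrier above the complex of the two partners.

In what follows, energies are given in electronic energy at B3LYP-D3(BJ)/def2-SVP in the gas phase, unless something else is named, and a barrier is counted from the complex of the two partners. Likewise, charges are IAO charges and bond orders are Wiberg bond orders in the IAO basis.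

The atoms to watch along the path are H7, N3, O7, C1 and O8. 3% into the stretch of the path in which the bonds change, the electronic energy at B3LYP-D3(BJ)/def2-SVP in the gas phase stands at 5.3 kcal/mol above the complex of the two partners; N3-H7 is 1.66 Å long (bond order 0.16), C1-O8 is 2.44 Å long (0.04), O7-H7 is 1.01 Å long (0.69).

Where does the transition state lie on this stretch? The transition state comes at 46% of the stretch of the path in which the bonds change. The blind forecast that the transition state would be central holds: judged by how far the bond changes have come at the transition state, 45% on average (under 40% early, over 60% late), the transition state is central; the per cent of the stretch says where it lies on the way, which is another measure.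

How high is that saddle point? The climb comes out as a barrier of 17.3 kcal/mol in electronic energy above the complex of the two partners at ωB97M-V/def2-TZVP//B3LYP-D3(BJ)/def2-SVP in the gas phase. The path itself shows a barrier of 15.3 kcal/mol in electronic energy above the complex of the two partners at B3LYP-D3(BJ)/def2-SVP in the gas phase. The blind forecast of 12.0 kcal/mol for the barrier in electronic energy above the complex of the two partners at B3LYP-D3(BJ)/def2-SVP in the gas phase came out 3.3 kcal/mol too low.

Do the bonds change together or one after the other? N3-H7 reaches half of its change at 45% of the stretch of the path in which the bonds change, O7-H7 reaches half of its change at 45% of that stretch, and C1-O8 reaches half of its change at 57% of that stretch. For the two bonds to H7, the blind forecast that N3-H7 would change before O7-H7 along the path does not hold: along the path N3-H7 and O7-H7 change together. As for the course of the path as a whole, the forecast that the path would run in one stage holds: the path runs in one stage.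

Now the same three bonds once more: N3-H7, C1-O8 and O7-H7. 98% into the stretch of the path in which the bonds change, the electronic energy at B3LYP-D3(BJ)/def2-SVP in the gas phase stands at 0.9 kcal/mol below the complex of the two partners; N3-H7 is 1.02 Å long (bond order 0.79), C1-O8 is 1.46 Å long (0.86), O7-H7 is 1.66 Å long (0.10). At 98% of that stretch the path is not yet at its end: the energy there lies 5.0 kcal/mol above the minimum at the product end of the path. The calculation assigns the step a -5.9 kcal/mol reaction energy in electronic energy between the minima at the two ends of the path at B3LYP-D3(BJ)/def2-SVP in the gas phase.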